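In `C[C:8](=O)[O:7]/[CH:3]=[N:4]/C1CC1>>C[C:8](=O)[N:4](C1CC1)[CH:3]=[O:7]` you have N4-C8 to make and O7-C8 to break. The step drawn here, read from left to right, is a Mumm rearrangement. What is C8? It is the carbonyl carbon of an acetyl group, bonded to O7 on the left and to N4 on the right. And what is the molecule on the left? You are looking at an imine: C3 is the imine carbon, N4 the imine nitrogen with a cyclopropyl group on it, and O7 is the oxygen that links C3 to the acetyl group. What do you find on the right? The product is an imide, in which N4 bears two carbonyl groups, the acetyl group at C8 and a formyl group at C3, with O7 now the formyl oxygen. Two further bonds differ between the drawings: C3-N4 drops to a single bond, and C3-O7 rises to a double bond. How many molecules stand on each side? One on the left and one on the right, built from the same atoms. For both reaction energies the reactant side's energy is taken off the product side's: a difference between the reactant and the product, each at its lowest located minimum; energies, geometries and harmonic frequencies alike come from B3LYP-D3(BJ)/def2-SVP, gas phase; the class is one in which one molecule becomes another; 298.15 K, every species an ideal gas at 1 atm. For this step the calculation gives a reaction energy of -17.6 kcal/mol in electronic energy and of -15.5 kcal/mol in free energy: its correction is +2.1 kcal/mol. +1.5 kcal/mol is the entropy term by itself: with the count of molecules unchanged, translation carries over and rotation nearly so; zero-point energy and thermal enthalpy make up the other +0.6 kcal/mol of the correction. For the 14,077 computed steps of whatever class in which one molecule becomes another, the largest with 26 non-hydrogen atoms, the median correction is 0.0 kcal/mol, four in five from -1.7 kcal/mol to +2.8 kcal/mol; so a step of no known class is estimated by its electronic reaction energy unchanged, with 2.8 kcal/mol as the margin. In this one class 147 steps are counted: median correction +1.7 kcal/mol, four fifths of them between +1.0 kcal/mol and +2.3 kcal/mol; this step lies inside that range. With the class known, add 1.7 kcal/mol to a further step's electronic reaction energy to get the one in free energy, with a margin of 0.7 kcal/mol (how far that range reaches from its median); both margins are on the correction between the two kinds of energy, neither on the level's own error. This step by the coarser rule: -17.6 kcal/mol unchanged, against -15.5 kcal/mol from the calculation, a gap of 2.1 kcal/mol, inside that rule's margin of 2.8 kcal/mol. With the class's median instead, -17.6 kcal/mol plus 1.7 kcal/mol makes -15.9 kcal/mol, 0.4 kcal/mol away from the computed -15.5 kcal/mol, inside the class's margin of 0.7 kcal/mol; of the two the class's rule lands nearer.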